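How far does the barrier of `C/[N:2]=[N+:6](\C)[N-:7]c1ccc(F)cc1.[CH:4]#[CH:9]>>C[N:2]1[N:6](C)[N:7](c2ccc(F)cc2)[CH:9]=[CH:4]1` depend on the level of theory?

Let us begin with the bonds. Two bonds have to be made, N2-C4 and N7-C9, and neither of them is present in the drawn reactants. Nothing has to break outright. N2-N6 drops to a single bond, and C4-C9, a triple bond on the left, becomes the double bond of the ring on the right.

Now look at the chain of three nitrogens. N2 carries a methyl group. N6 carries a methyl group and the formal positive charge. N7 carries the fluorophenyl group and the formal negative charge. N2 and N7 are the two ends of this chain, and C4 and C9 each carry one hydrogen. Each end of the chain takes one carbon, so a five-membered ring closes in the product, made of N2, N6, N7, C9 and C4, and the drawn product has no formal charges left.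

As drawn, from left to right, this step is a 1,3-dipolar cycloaddition of an azimine to an alkyne.

At the saddle point, the reacting atoms form a ring of five atoms. That saddle point and the minima on both sides were optimised at B3LYP-D3(BJ)/def2-SVP, and M06-2X/6-31G(d) and PBE0-D3(BJ)/def2-SVP are single points on those geometries. So your question comes in two parts. How far does the number shift with each single point? And how high is the barrier at each level?

The level is B3LYP-D3(BJ)/def2-SVP in the gas phase and the energies are given in electronic energy, unless something else is named; a barrier is counted from the separated molecules.

Start with the shifts, one level at a time. Going from B3LYP-D3(BJ)/def2-SVP to M06-2X/6-31G(d)//B3LYP-D3(BJ)/def2-SVP, in electronic energy in the gas phase, moves the barrier, counted from the separated molecules, by 0.4 kcal/mol, which counts as about the same. Turning to the other single point, going from B3LYP-D3(BJ)/def2-SVP to PBE0-D3(BJ)/def2-SVP//B3LYP-D3(BJ)/def2-SVP, in electronic energy in the gas phase, lowers the barrier, counted from the separated molecules, by 1.5 kcal/mol.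

As for the barriers themselves, the barrier in electronic energy above the separated molecules in the gas phase, always with the saddle point and the minima on both sides as optimised at B3LYP-D3(BJ)/def2-SVP, comes to 13.2 kcal/mol at B3LYP-D3(BJ)/def2-SVP, 13.6 kcal/mol at M06-2X/6-31G(d) and 11.7 kcal/mol at PBE0-D3(BJ)/def2-SVP.

There remains the energy between the two ends of the step, the reactants and the ring product. The calculation finds a reaction energy of -56.1 kcal/mol in electronic energy between the separate, relaxed molecules of the two sides at B3LYP-D3(BJ)/def2-SVP in the gas phase. Next comes a reaction energy of -60.6 kcal/mol in electronic energy between the separate, relaxed molecules of the two sides at M06-2X/6-31G(d)//B3LYP-D3(BJ)/def2-SVP in the gas phase. The third entry is a reaction energy of -64.7 kcal/mol in electronic energy between the separate, relaxed molecules of the two sides at PBE0-D3(BJ)/def2-SVP//B3LYP-D3(BJ)/def2-SVP in the gas phase. Outside that comparison, ωB97M-V/def2-TZVP, which benchmarks usually find more accurate, gives this step a barrier of 16.6 kcal/mol and a reaction energy of -56.9 kcal/mol on the same geometries.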